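Start with the groups on and next to the reacting atoms, as you can read them from the drawing: `C/[CH:2]=[CH:12]/[CH2:13][O:10][c:1]1[cH:5][cH:4][c:8](C#N)[cH:9][cH:11]1>>C[C@H:2]([CH:12]=[CH2:13])[C@H:5]1[C:1](=[O:10])[CH:11]=[CH:9][C:8](C#N)=[CH:4]1`. On the left you have a benzene ring with a cyano group on C8. Across the ring from C8 stands C1, and C1 carries the ether oxygen O10. O10 holds a four-carbon chain by its methylene end, C13. Then comes C12, joined by a trans double bond to C2, and C2 carries the methyl group. Beside C1 in the ring sit two carbons that each bear a hydrogen, C5 and C11.

Now the right side. Where has the chain gone? C2 is bonded to C5, and O10 has lost its link to the chain. So C5-C2 forms and O10-C13 breaks. Which end of the chain reaches the ring? C2, not C13, so the chain arrives turned end for end. C13-C12 rises to a double bond. C12-C2 drops to a single bond. C13 is now the methylene end of a vinyl group, and C2 keeps its methyl group.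

And what happens to the ring? O10 stays on C1, and C1-O10 rises to a double bond, which gives a ketone. C5 keeps its hydrogen and takes on the chain. C5-C1 drops to a single bond. C5-C4 drops to a single bond. C4-C8 rises to a double bond, and C9-C11 rises to a double bond. The product ring has six members, a ketone and two carbon-carbon double bonds, and C2 and C5 are both stereocentres as drawn.

What shape do the reacting atoms take on the way? In the calculation, O10, C13, C12, C2, C5 and C1 form a six-membered ring in a chair at the saddle point, and C5-C4 lies outside that ring.

How high is this pass? No structure was relaxed in a solvent: each number there rests on single points at the gas-phase geometries and is set against the gas phase; energies are electronic, at B3LYP-D3(BJ)/def2-SVP, the barrier counted from the minimum at the reactant end of the path; 0.5 kcal/mol or less counts as about the same. For this step the calculation gives a barrier of 34.6 kcal/mol in the gas phase. For acetonitrile, the conductor-like model lowers the barrier by 2.4 kcal/mol; SMD lowers it by 1.6 kcal/mol. The cyano group stays on C8 throughout the step. For toluene, the conductor-like model lowers the barrier by 1.2 kcal/mol; SMD lowers it by 0.4 kcal/mol: the second counts as about the same as in the gas phase. Acetonitrile leaves the barrier 1.2 kcal/mol below where toluene leaves it, both in the conductor-like model. The charges are IAO charges. The labelled atoms are the ring carbons C1, C4, C5, C8, C9 and C11, the oxygen O10 and the chain carbons C2, C12 and C13, and at them C5-C2 forms, O10-C13 breaks, C1-O10, C13-C12, C4-C8 and C9-C11 rise to double bonds, and C5-C1, C12-C2 and C5-C4 drop to single bonds. At the transition state the labelled atoms bear 0.22 e more charge, signs aside, than at the reactant end of the path. In every 100 steps computed alike whose labelled atoms bear over 0.10 e more charge, signs aside, at the transition state, acetonitrile in the conductor-like model lowers the barrier in 64, raises it in 16 and leaves it about the same in 20: this step belongs to the 64 with the lower barrier; in SMD acetonitrile lowers this step's barrier.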